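The ring in which the bonds change is the ring of five reacting atoms at the saddle point, and the labelled reaction names them: `C[N-:6][N+:3]#[C:9]C(F)(F)F.C[C:2]#[C:1]CO>>C[n:6]1[n:3][c:9](C(F)(F)F)[c:1](CO)[c:2]1C`. On the left stands the nitrile imine `C[N-:6][N+:3]#[C:9]C(F)(F)F`. Its heavy-atom backbone runs from N6 through N3 to C9. N6 carries a methyl group and a negative formal charge, N3 carries a positive formal charge, and C9 carries a trifluoromethyl group. N3-N6 is drawn as a single bond and C9-N3 as a triple bond. Its partner is the alkyne `C[C:2]#[C:1]CO`, whose triple bond joins C1 and C2. C2 carries a methyl group, and C1 carries a hydroxymethyl group.

The labels say how the two partners meet. The two ends of the backbone, N6 and C9, take up the new bonds, and the two carbons of the alkyne triple bond are the atoms at the other end of each: C9 bonds to C1, and N6 bonds to C2. Three atoms of the one molecule and two of the other thus close a ring. The product is the pyrazole `C[c:2]1[c:1](CO)[c:9](C(F)(F)F)[n:3][n:6]1C`, a five-membered ring drawn with no formal charges. Going round it as drawn, N6 is bonded to N3 and C2, N3 to C9, C9 to C1, and C1 to C2. N6 keeps its methyl group. C9 and C1 are adjacent ring carbons, so the trifluoromethyl and hydroxymethyl groups end up on neighbouring positions. The product has no triple bond: C9-N3 and C1-C2 are both ring bonds there. The hydroxyl group lies outside the ring, every atom of both partners stays in the product, and no bond to hydrogen is among those that change. What remains is the height of the barrier for this step.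

Each number in a solvent rests on single points at the gas-phase geometries, in electronic energy at B3LYP-D3(BJ)/def2-SVP, and is set against the gas phase; the barrier is counted from the complex of the two partners; up to 0.5 kcal/mol counts as about the same. The calculation gives the step a barrier of 10.1 kcal/mol in the gas phase. In the conductor-like model acetonitrile raises the barrier by 1.0 kcal/mol and toluene raises it by 0.6 kcal/mol. In SMD acetonitrile raises the barrier by 1.2 kcal/mol and toluene raises it by 0.8 kcal/mol. The conductor-like model and SMD lie within 0.5 kcal/mol of each other in the barrier, for each solvent. Charges are IAO charges. The labelled atoms are N6, N3 and C9 of the nitrile imine backbone and C1 and C2 of the alkyne, and at them C9-C1 and N6-C2 form and the order of N3-N6, C9-N3 and C1-C2 goes down. At the transition state the labelled atoms bear 0.16 e less charge, signs aside, than at the reactant end of the path. Of every 100 steps computed alike whose labelled atoms bear over 0.10 e less charge, signs aside, at the transition state, acetonitrile in the conductor-like model lowers the barrier in 31, leaves it about the same in 36 and raises it in 33: this step is one of the 33 with the higher barrier; in SMD acetonitrile raises this step's barrier.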